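Student: Which bonds have to be made and broken in `CO[C:7]([O:8][CH2:2][C:6](c1ccc(Br)cc1)=[CH2:1])=[S:5]>>CO[C:7](=[O:8])[S:5][CH2:1][C:6](c1ccc(Br)cc1)=[CH2:2]`, and what can I say about its barrier?

Tutor: S5-C1 has to be made and O8-C2 has to be broken. The step drawn here, read from left to right, is a [3,3] rearrangement of an O-allylic thiono compound to the S-allylic thiolo compound, drawn as one step. In the reactant, C7 is double-bonded to S5 and carries a methoxy group and O8. O8 is joined to the methylene carbon C2, and C2 is joined to C6. C6 bears a para-bromophenyl ring and is double-bonded to the methylene end C1. In the product, C7 is double-bonded to O8 and carries the methoxy group and S5. S5 is joined to the methylene carbon C1, and C1 is joined to C6. C6 bears the para-bromophenyl ring and is double-bonded to the methylene end C2. Across the step, C7-O8 rises to a double bond and S5-C7 drops to a single bond. On the carbon chain, C2-C6 rises to a double bond and C6-C1 drops to a single bond. At the saddle point the reacting atoms form a ring of six atoms, in the chair shape.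

One level serves throughout, B3LYP-D3(BJ)/def2-SVP, and the energies are electronic; every barrier is taken from the reactant at its lowest located minimum; the geometries are those optimised in the gas phase, and a solvent model enters by single-point energies on them. The barrier of this step is 26.6 kcal/mol in the gas phase, 24.4 kcal/mol in a conductor-like polarizable continuum model of acetonitrile; that makes a shift of -2.2 kcal/mol. Taking the 367 counted steps of the class together, this change of medium moves the barrier by -1.6 kcal/mol in the median; -2.5 kcal/mol to -0.5 kcal/mol covers eight of ten steps; this step belongs to those counted and lies within that span. As for a further step of this class, its barrier in the gas phase less 1.6 kcal/mol stands for the one in the conductor-like model of acetonitrile, the margin being 1.1 kcal/mol (so far does the span reach from its median); such a margin leaves the continuum model's own error aside; more than half of the median shift is margin here (1.1 kcal/mol of 1.6 kcal/mol): the direction carries to a further step, the size much less so. For the step at hand, 26.6 kcal/mol less 1.6 kcal/mol gives 25.0 kcal/mol; computed in the conductor-like model of acetonitrile, the barrier is 24.4 kcal/mol, and that leaves 0.6 kcal/mol, inside the margin; with nothing taken off the gap would be 2.2 kcal/mol.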